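`CC(=O)[N-:4]/[N+:1](C)=[N:8]/C.C1CC1[CH:6]=[CH2:9]>>CC(=O)[N:4]1[N:1](C)[N:8](C)[CH2:9][C@@H:6]1C1CC1`

`C/[N:8]=[N+:1](\C)[N-:4]C(=O)C(F)(F)F.C1CC1[CH:6]=[CH2:9]>>C[N:8]1[N:1](C)[N:4](C(=O)C(F)(F)F)[C@H:6](C2CC2)[CH2:9]1`

The two reactions shown share their class: either one, taken from left to right as drawn, is a 1,3-dipolar cycloaddition of an azimine to an alkene.

The acetyl member and the trifluoroacetyl member share one alkene and one chain of three nitrogens. The left-hand side of each holds two separate molecules. One is the azimine: N8, N1 and N4 in a chain, a methyl group on N8, a methyl group on N1, a formal positive charge on N1 and a formal negative charge on N4, with N8-N1 drawn as a double bond. The other is the alkene, with a cyclopropyl group on C6 and C9 as its methylene end. The right-hand side of each holds one molecule, a saturated ring of five atoms: N4, N1, N8, C9 and C6, with the formal charges gone. Two bonds form, the same two in both members: N8-C9 and N4-C6. N8-N1 drops to a single bond, and C9-C6 drops to a single bond. The one group that differs between the members sits on N4: acetyl in the acetyl member, trifluoroacetyl in the trifluoroacetyl member. Its carbonyl carbon is bonded directly to N4, an atom that takes on a new bond, N4-C6, and on the right-hand side the group is still on N4, now on the ring. The trifluoroacetyl group carries three fluorine atoms on its outer carbon, where the acetyl group carries three hydrogens; that carbon is two bonds from N4 on both sides.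

One definition serves both members: right-hand side less left-hand side, taken between the separate, relaxed molecules of the two sides; two reaction energies within 1.0 kcal/mol of each other are too close to call; otherwise the more negative one is named as the lower; reactants and products keep their gas-phase structures, and the solvent model is applied to these in a single-point calculation; only the medium changes; the reaction energies stay electronic and at B3LYP-D3(BJ)/def2-SVP.

Taken in the gas phase, the reaction energy is -51.8 kcal/mol in the acetyl member's case and -45.8 kcal/mol in the trifluoroacetyl member's: the acetyl member is lower in reaction energy by 6.0 kcal/mol.

The acetyl member's reaction energy in a conductor-like polarizable continuum model of toluene amounts to -48.7 kcal/mol, the trifluoroacetyl member's to -42.0 kcal/mol; the two differ by 6.7 kcal/mol, with the acetyl member the lower.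

Subtracting the acetyl member's reaction energy from the trifluoroacetyl member's gives the energy of a formal exchange: the trifluoroacetyl member's reaction forwards, the acetyl member's backwards.

The acetyl member's reaction energy shifts by +3.1 kcal/mol between the gas phase and the conductor-like model of toluene; the trifluoroacetyl member's shifts by +3.8 kcal/mol: the difference goes from +6.0 kcal/mol to +6.7 kcal/mol, a change of 0.7 kcal/mol.

For 289 pairs from 214 reactions of the class, the median sizes are 3.3 kcal/mol for the shift of a reaction energy and 0.5 kcal/mol for the change of a difference; in eight pairs out of ten the change stays at 0.9 kcal/mol or less; a lower member can be named in the gas phase in 224 pairs: in the conductor-like model of toluene the same member is lower in 207, the other in none, and the call is too close in 17; that count includes this pair.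

If a further pair from the class is to be judged, the difference in the gas phase is kept as the estimate in the conductor-like model of toluene, with 0.9 kcal/mol either way covering eight cases out of ten; in 207 of the 224 ranked pairs the lower member stays the same; for a single reaction energy the median shift is 3.3 kcal/mol, two times the difference's 0.5 kcal/mol or more; the 0.9 kcal/mol reflects how the differences scatter, not how accurate the continuum model is.

For this pair the rule is off by 0.7 kcal/mol, a miss within the 0.9 kcal/mol that covers eight pairs in ten; in the gas phase as in the conductor-like model of toluene, the lower reaction energy belongs to the acetyl member.

How often such an estimate holds was counted on some computed cases of the class; for further cases it may hold less often.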